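The bonds to be made and broken stand between labelled atoms in the reaction as drawn: `COC[C@H:2]([CH:5]=[CH2:1])[O:6][C:4]#[N:9]>>COC/[CH:2]=[CH:5]/[CH2:1][N:9]=[C:4]=[O:6]`. As drawn, from left to right, this step is a [3,3]-sigmatropic rearrangement of an allylic cyanate or thiocyanate to an isocyanate or isothiocyanate. The bond to be made is N9-C1, and the bond to be broken is O6-C2. In the reactant, `[CH2:1]=[CH:5][C@@H:2](COC)[O:6][C:4]#[N:9]`, C2 is a stereocentre with four different substituents: a hydrogen, a methoxymethyl group, a vinyl group built from C5 and C1, and O6 of the cyanate group. O6 bears C4, and C4 is triply bonded to N9, a nitrogen with no other substituent. C5 bears one hydrogen, and C1, the methylene end of the vinyl group, bears two. The six labelled atoms make an open chain that runs C1, C5, C2, O6, C4, N9, and the atoms that are to be joined, C1 and N9, stand at its two ends. At the saddle point the reacting atoms form a ring of six atoms. Four further bonds change their order in the same step. C4-O6, a single bond in the reactant, rises to a double bond. N9-C4, a triple bond in the reactant, drops to a double bond. C2-C5 rises to a double bond, and C5-C1 drops to a single bond. The product, `COC/[CH:2]=[CH:5]/[CH2:1][N:9]=[C:4]=[O:6]`, is an isocyanate whose nitrogen, N9, now bears the methylene carbon C1. Its new alkene unit is drawn trans, and C2, which keeps its hydrogen and the methoxymethyl group, has ceased to be a stereocentre.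

Barriers from the reactant at its lowest located minimum, in electronic energy, in the gas phase, on geometries optimised at B3LYP-D3(BJ)/def2-SVP. From B3LYP-D3(BJ)/def2-SVP to B3LYP-D3(BJ)/def2-TZVP this step's barrier goes from 13.3 kcal/mol to 11.3 kcal/mol: by -2.0 kcal/mol. Eight of ten of the 165 steps of its class computed alike show a move between -2.6 kcal/mol and -0.8 kcal/mol, with a median of -2.1 kcal/mol: this step lies inside that span. A next step of this class computed alike: its barrier at B3LYP-D3(BJ)/def2-SVP plus the class's median, give or take 1.3 kcal/mol, is what to expect at B3LYP-D3(BJ)/def2-TZVP: it held in eight of ten or more of these steps. This step's own sum, 11.2 kcal/mol, misses its barrier at B3LYP-D3(BJ)/def2-TZVP by 0.1 kcal/mol: within the allowance.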